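Reacting atoms and what sits on them. In `[CH2-:1]/[N+:6](C)=[CH:7]/C#N` the nitrogen N6 carries a methyl group and a formal positive charge. One neighbour, C1, is a methylene end with a formal negative charge. The other neighbour, C7, is joined to N6 by a double bond and carries one hydrogen and a cyano group. In `[CH2:2]=[CH:3]OC` the double bond runs between C2, a bare methylene end, and C3, which carries one hydrogen and a methoxy group. With labels, the step is `C/[N+:6]([CH2-:1])=[CH:7]\C#N.CO[CH:3]=[CH2:2]>>CO[C@@H:3]1[CH2:1][N:6](C)[C@@H:7](C#N)[CH2:2]1`. The step drawn here, read from left to right, is a 1,3-dipolar cycloaddition of an azomethine ylide to an alkene. Two bonds form: C7-C2 joins the cyano-bearing carbon to the methylene end of the alkene, and C1-C3 joins the methylene end of the ylide to the methoxy-bearing carbon. C2-C3 drops to a single bond. The double bond on N6 becomes a single bond to C7, and the formal charges on N6 and C1 are gone. The transition state of this step has the exo shape, with methoxy as the reference group. The product `CO[C@H]1C[C@H](C#N)N(C)C1` is a neutral five-membered ring with one nitrogen in it, and as drawn it has two stereocentres, at the carbons bearing the methoxy and cyano groups. In this class two molecules meet at the saddle point; level, geometries and harmonic frequencies: B3LYP-D3(BJ)/def2-SVP; ideal gases, 298.15 K, 1 atm each; barriers count from the separated molecules. To reach a free energy of activation the electronic barrier is corrected for zero-point energy, for thermal enthalpy and, through minus the temperature times its change, for entropy. This step has an electronic barrier of 3.7 kcal/mol; in free energy it stands at 17.1 kcal/mol: a correction of +13.4 kcal/mol. At the saddle point the two partners travel and tumble as one body; the free motion that is lost shows in the entropy term, +12.8 kcal/mol by itself. 62 steps of the class are counted: their median correction is +14.4 kcal/mol, and four of five run from +13.5 kcal/mol to +15.2 kcal/mol; this step's correction lies under that range. With 14.4 kcal/mol added, the electronic barrier met the barrier in free energy within 0.9 kcal/mol in at least four of five counted steps; the same serves for a further step of the class. For this step the sum is 18.1 kcal/mol, the computed barrier 17.1 kcal/mol: a gap of 1.0 kcal/mol, outside the margin.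

How often such an estimate holds was counted on some computed cases of the class; for further cases it may hold less often.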